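All four paths start from the same two molecules, the diene `Cl[C:3]1=[CH:1]C[CH:2]=[CH:5]1` and the dienophile `CCC/[CH:8]=[N:4]/C`. The diene is a five-membered ring: C3 carries the chlorine and is bonded to C1, C5 lies between C3 and C2, and a methylene group links C1 and C2. In the dienophile, the propyl group stands on C8 and the methyl group on N4. On every path C1 and C2 each take up one end of the C8-N4 double bond, which drops to a single bond. In the same step C3-C5 rises to a double bond, while C1-C3 and C5-C2 drop to single bonds. The reacting atoms form a ring of six atoms at the transition state.

The fork lies in which end goes where. The meta orientation, `Cl[C:3]1=[CH:1]C[CH:2]=[CH:5]1.CCC/[CH:8]=[N:4]/C>>CCC[C@@H:8]1[C@H:1]2C[C@H:2]([CH:5]=[C:3]2Cl)[N:4]1C`, forms C1-C8 and C2-N4. The para orientation, `Cl[C:3]1=[CH:1]C[CH:2]=[CH:5]1.CCC/[CH:8]=[N:4]/C>>CCC[C@@H:8]1[C@H:2]2C[C@H:1]([C:3](Cl)=[CH:5]2)[N:4]1C`, forms C2-C8 and C1-N4. Each orientation also comes under two names, endo and exo, with propyl as the reference group. The endo meta product is `CCC[C@@H]1[C@H]2C[C@H](C=C2Cl)N1C`, the endo para product `CCC[C@@H]1[C@@H]2C=C(Cl)[C@@H](C2)N1C`, the exo meta product `CCC[C@H]1[C@H]2C[C@H](C=C2Cl)N1C` and the exo para product `CCC[C@@H]1[C@H]2C=C(Cl)[C@H](C2)N1C`. How far has each new bond come at each saddle point? How high does each barrier stand, and which pairs of paths can be told apart?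

Bond orders are Wiberg bond orders in the IAO basis and charges are IAO charges, at B3LYP-D3(BJ)/def2-SVP. Start with the meta orientation under its endo name, where C1 meets C8 and C2 meets N4. C1-C8 has made 47% of its change in bond order at the transition state of the endo meta path, and C2-N4 has made 42% of its change in bond order. In the para orientation under the same name, C2 meets C8 and C1 meets N4. C2-C8 has made 47% of its change in bond order at the transition state of the endo para path, and C1-N4 has made 43% of its change in bond order. For this pair of bonds, at the transition state of the endo para path, C2-C8 and C1-N4 are about equally far along. The exo name comes next, with the meta pairing of atoms. C1-C8 has made 47% of its change in bond order at the transition state of the exo meta path, and C2-N4 has made 39% of its change in bond order. The para pairing of atoms completes the set. C2-C8 has made 46% of its change in bond order at the transition state of the exo para path, and C1-N4 has made 41% of its change in bond order. Placed on the path as a whole, the transition state is central in all four paths.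

What charge does the nitrogen carry at these structures? The computed values are -0.31 e on N4 at the transition state of the endo meta path and -0.31 e on N4 at the transition state of the exo meta path. The para orientation has -0.30 e on N4 at the transition state of the endo para path and -0.30 e on N4 at the transition state of the exo para path.

Now the energies. What follows is electronic energy at ωB97M-V/def2-TZVP on geometries from B3LYP-D3(BJ)/def2-SVP in the gas phase, with each barrier counted from the separated molecules, wherever nothing else is named. In the calculation, in rising order of the barrier in electronic energy above the separated molecules at ωB97M-V/def2-TZVP//B3LYP-D3(BJ)/def2-SVP in the gas phase: the exo meta path, 23.4 kcal/mol, and the exo para path, 24.3 kcal/mol, about the same; the endo meta path, 26.1 kcal/mol; the endo para path, 27.2 kcal/mol. The two exo paths form the pair to look at closely. The barrier in electronic energy above the separated molecules at ωB97M-V/def2-TZVP//B3LYP-D3(BJ)/def2-SVP in the gas phase of the exo meta path and that of the exo para path lie 0.9 kcal/mol apart, which counts as about the same. On this pair, the exo meta path and the exo para path lie too close to name a winner. Within the meta orientation, the barrier in electronic energy above the separated molecules at ωB97M-V/def2-TZVP//B3LYP-D3(BJ)/def2-SVP in the gas phase of the exo meta path lies 2.7 kcal/mol below that of the endo meta path. Across both orientation and name, the barrier in electronic energy above the separated molecules at ωB97M-V/def2-TZVP//B3LYP-D3(BJ)/def2-SVP in the gas phase of the exo meta path lies 3.8 kcal/mol below that of the endo para path. The series spans a range of 3.8 kcal/mol between the lowest and the highest value of the barrier in electronic energy above the separated molecules at ωB97M-V/def2-TZVP//B3LYP-D3(BJ)/def2-SVP in the gas phase in the series.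

Now the product side. For the four products, in rising order of the reaction energy in electronic energy between the separate, relaxed molecules of the two sides at ωB97M-V/def2-TZVP//B3LYP-D3(BJ)/def2-SVP in the gas phase: the exo para path, -19.3 kcal/mol, and the exo meta path, -19.0 kcal/mol, about the same; the endo meta path, -17.3 kcal/mol; the endo para path, -15.6 kcal/mol. Does the reaction energy go along with the barrier here?

Among the four paths, in every pair that differs in both, the lower barrier in electronic energy above the separated molecules at ωB97M-V/def2-TZVP//B3LYP-D3(BJ)/def2-SVP in the gas phase goes with the lower reaction energy between the separate, relaxed molecules of the two sides.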